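The question: which bonds change in `Cc1ccc[n:6]c1.C[C:4](=[O:5])[O:7][OH:1]>>Cc1ccc[n+:6]([O-:1])c1.C[C:4]([OH:5])=[O:7]`, how high is the barrier, and what does the transition state look like?

The forecaster could see the structures, the bonds that change, the level and the medium, and it could see no number of the calculation. The step drawn here, read from left to right, is an oxidation of a pyridine at nitrogen to its N-oxide by a peracid. Partner A is `Cc1ccc[n:6]c1`, which bears N6, and partner B is `C[C:4](=[O:5])[O:7][OH:1]`, which bears O1, H1, C4, O5 and O7. Partner A is a six-membered ring that bears a methyl group. Its ring nitrogen is N6, which carries no bond to oxygen as drawn. In partner B the chain runs from C4 through O7 and O1 to H1, and O5 is double-bonded to C4. Two bonds form and two break: N6-O1 and H1-O5 form, while O1-H1 and O1-O7 break. On the acid side, O7-C4 rises to a double bond and C4-O5 drops to a single bond.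

The forecaster reasoned that the nitrogen lone pair would attack O1 along the axis of the O1-O7 bond. It judged the ring nitrogen to be a rather good nucleophile. The forecaster thought that the acetyl group would make O1 electrophilic and that O5 would serve as the internal acceptor for the hydrogen. From these two features it inferred that the barrier should stay moderate. The forecaster expected the nitrogen-oxygen formation and the oxygen-oxygen cleavage to dominate the transition state. The hydrogen transfer should lag well behind, with H1 still essentially bound to O1 and only in close contact with O5. O1-H1 was thought to be only slightly lengthened from a normal hydroxyl bond. H1-O5 should have the distance of a strong contact. The forecaster concluded that the transition state would be early because the proton motion would have barely started and the heavy-atom distances would be only partly developed.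

Now the calculation. The path runs in one stage, and the saddle point has a single imaginary frequency of 398i cm-1. Unless something else is named, an energy here is an electronic energy at ωB97M-V/def2-TZVP on geometries from B3LYP-D3(BJ)/def2-SVP in the gas phase, and a barrier is counted from the separated molecules. The climb to that saddle point is a barrier in electronic energy above the separated molecules at ωB97M-V/def2-TZVP//B3LYP-D3(BJ)/def2-SVP in the gas phase that comes to 22.0 kcal/mol. The blind forecast of 17.0 kcal/mol for the barrier in electronic energy above the separated molecules at ωB97M-V/def2-TZVP//B3LYP-D3(BJ)/def2-SVP in the gas phase came out 5.0 kcal/mol too low. For the whole step, the computed balance is a reaction energy of -22.1 kcal/mol in electronic energy between the separate, relaxed molecules of the two sides at ωB97M-V/def2-TZVP//B3LYP-D3(BJ)/def2-SVP in the gas phase.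

Next, the geometry around the moving hydrogen. The path starts with O1-H1 at 1.01 Å at the reactant end of the path and reaches O1-H1 at 1.01 Å at the transition state. The forecast of 1.01 Å for O1-H1 came out exactly right, which counts as a hit. On the acceptor side, the optimised structure has H1-O5 at 1.60 Å. The forecast of 1.72 Å for H1-O5 came out 0.12 Å too long. The new nitrogen-oxygen link stands with N6-O1 at 1.82 Å, against N6-O1 at 1.29 Å at the product end of the path. For the peroxide link the path runs from O1-O7 at 1.43 Å at the reactant end of the path to O1-O7 at 1.89 Å at the transition state.

The imaginary mode can be split by bond: of the stretching of the four forming and breaking bonds in the imaginary mode, O1-O7 makes up 48%. In the same count, of the stretching of the four forming and breaking bonds in the imaginary mode, N6-O1 makes up 44%.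

Bond orders are Wiberg bond orders in the IAO basis and charges are IAO charges, at B3LYP-D3(BJ)/def2-SVP. Between the partners, partner A has given up 0.44 e of charge at the transition state, and partner B has taken up 0.44 e of charge at the transition state. The nitrogen goes from -0.24 e on N6 at the reactant end of the path to -0.03 e on N6 at the transition state.

How far have the bonds come? O1-O7 has made 54% of its change in bond order, and N6-O1 has made 37% of its change in bond order. On the hydrogen, H1-O5 has made 25% of its change in bond order, and O1-H1 has made 1% of its change in bond order. On average the four forming and breaking bonds stand at 29% of their change in bond order. The blind forecast that the transition state would be early holds: this is an early transition state.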